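Student: What does each side of this step look like, and which bonds change between them?

Tutor: Look at what sits on the reacting atoms in the drawing, `CC[S:9]([CH2:2][CH3:7])=[N:5]S(=O)(=O)c1ccccc1F>>[CH2:7]=[CH2:2].CC[S:9][NH:5]S(=O)(=O)c1ccccc1F`. As drawn, from left to right, this step is a syn elimination of a sulfilimine over five centres, the nitrogen taking the beta hydrogen, giving an alkene and a sulfenamide. S9 carries two ethyl groups, and one of them supplies the reacting carbons. C2 is the carbon of that group bonded to S9, and it bears two hydrogens. C7 is the end carbon of the same group, bearing H7 and two other hydrogens. N5 is drawn with a double bond to S9 and a single bond to a sulfonyl sulfur. That sulfonyl sulfur has two oxygens and a benzene ring, and the ring has a fluorine on the carbon next to the one bonded to the sulfonyl sulfur.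

The product side has two separate molecules. One is ethene, `[CH2:7]=[CH2:2]`, made of C2, C7 and the four hydrogens that remain on them. The other is the sulfenamide `CC[S:9][NH:5]S(=O)(=O)c1ccccc1F`, in which S9 has one ethyl group and a single bond to N5, while N5 bears the former H7 and the sulfonyl group.

The N5-H7 bond is new on the product side. The C7-H7 bond and the C2-S9 bond are gone, and H7 passes from C7 to N5. C7-C2 rises to a double bond. The sulfur-nitrogen bond, drawn double on the left, is drawn single on the right.

The two levels differ in how the energy is computed, not in the structures: the geometries are those of B3LYP-D3(BJ)/def2-SVP; each reaction energy is taken between the separate, relaxed molecules of the two sides; electronic energies in the gas phase are used throughout. At B3LYP-D3(BJ)/def2-SVP this step's reaction energy is 2.1 kcal/mol; at ωB97M-V/def2-TZVP it is 6.2 kcal/mol: a shift of +4.1 kcal/mol. Within the class, over 95 counted steps, the median shift is +4.6 kcal/mol and eight of ten fall between +3.8 kcal/mol and +5.8 kcal/mol; this step is among those counted and lies inside that span. On a further step of the class, the estimate of the reaction energy at ωB97M-V/def2-TZVP is the value at B3LYP-D3(BJ)/def2-SVP plus 4.6 kcal/mol, give or take 1.2 kcal/mol, that span's farthest reach from its median; the margin tells how well the one level can stand in for the other in this class, not how accurate either is. On this step: 2.1 kcal/mol plus 4.6 kcal/mol gives 6.7 kcal/mol, against 6.2 kcal/mol at ωB97M-V/def2-TZVP, a gap of 0.5 kcal/mol, inside the margin; the rule aside, 4.1 kcal/mol separates the value at B3LYP-D3(BJ)/def2-SVP from the value at ωB97M-V/def2-TZVP.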